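Look at what sits on the reacting atoms in the reaction as drawn: `O=c1ccn(CC[C@@H](CO)[OH:7])c(=O)[nH]1.CN(C)c1cc[n+:3]([C:9](C)=O)cc1.CC(=O)[O-:4]>>C[C:9](=O)[O:7][C@H](CO)CCn1ccc(=O)[nH]c1=O.CC(=O)[OH:4].CN(C)c1cc[n:3]cc1`. O7 is a secondary hydroxyl oxygen carrying H7. Its carbon also bears a hydroxymethyl group and a two-carbon link to a ring nitrogen. C9 is the carbonyl carbon of an acetyl group, and it is bonded to N3, the positively charged ring nitrogen of a pyridinium with a dimethylamino group across the ring. O4 is an oxygen of the acetate, which carries the negative charge as drawn. O7-C9 forms and H7-O4 forms; C9-N3 breaks and O7-H7 breaks.

What happens here is an acyl transfer from an acyl pyridinium ion to an alcohol, with a carboxylate taking the proton.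

The forecaster was shown the structures, the changing bonds, the method and the questions, and no number. In the gas phase the reactants should sit as a tight ion pair, with the acetate held against the cation. The forecaster reasoned that the acetyl dimethylaminopyridinium would be a less electrophilic cation than a simple pyridinium but still a highly activated acyl donor. The forecaster expected the barrier to come mainly from pulling the ion pair out of its arrangement and from pyramidalising C9. The forecaster reasoned that acetate would be a strong base in the gas phase and that the proton should sit closer to O4 than to O7 at the transition state. The forecaster pictured a nearly tetrahedral C9 with a loosely bound pyridine at the transition state. It reasoned that the pyridine would leave easily and that C9-N3 should be clearly stretched there.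

Now for the computed structures, taking the bond to N3 as the place to begin. The computation finds C9-N3 of length 1.45 Å at the path's start and C9-N3 measuring 1.52 Å at the saddle point. The guess of 1.90 Å for C9-N3 ended up 0.38 Å too long.

The proton shows O7-H7 of length 1.01 Å at the start of the path and O7-H7 measuring 1.36 Å at the saddle. On the acetate side the optimised structures have an H7-O4 separation of 1.09 Å in the transition structure and H7-O4 measuring 0.98 Å in the path's last minimum. The blind guess of 1.08 Å for H7-O4 in the transition state proved 0.01 Å too short.

The new ester bond appears with an O7-C9 separation of 1.93 Å at the transition state and O7-C9 measuring 1.36 Å at the path's product end.

Wiberg bond orders are those of GFN2-xTB. The bonds around C9 show an O7-C9 bond order of 0.35 in the transition state and a C9-N3 bond order of 0.83. The bonds around the proton show an O7-H7 bond order of 0.23 and an H7-O4 bond order of 0.60.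

How high does the barrier lie? Gas-phase electronic energy is meant, measured from the path's first minimum; in that minimum the molecules form one complex. The source of both energies and geometries is a neural network potential, OrbMol v2. The potential stands in for ωB97M-V/def2-TZVPD. Each electronic energy holds a correction from a small network taught on like steps at the potential's target DFT level. The computed step has an activation barrier of 10.4 kcal/mol. As for the height, the blind forecast of 11.0 kcal/mol for the barrier lay 0.6 kcal/mol too high. Where the step finishes is given by an energy change of -14.9 kcal/mol from start to end of the path, with the products together as one complex. The start is one located arrangement of the partners, in one conformer, which need not be the lowest. Zero-point energy is left out of the electronic energies, while a hydrogen moves in this step. The path ends with the pyridine off the carbon, and a shallow adduct in between cannot be ruled out at the reference level.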